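`C[C:9](=[CH2:3])[N-:7][N+:8]#[C:2]C`

Two methyl groups sit next to the reacting atoms: one on C2, one on C9. C3 is a bare methylene end, with two hydrogens and a double bond to C9. N7 and N8 carry no substituent; each has its two neighbours in the chain and nothing else. The reaction as drawn is `C[C:9](=[CH2:3])[N-:7][N+:8]#[C:2]C>>C[C:9]1=[N:7][N:8]=[C:2](C)[CH2:3]1`. As drawn, from left to right, this step is a 1,5-electrocyclisation of an N-vinyl nitrile imine.

Read the reactant from one end to the other: C3 double-bonded to C9, C9 single-bonded to N7, N7 single-bonded to N8, N8 triple-bonded to C2. That makes an open chain of five heavy atoms, with the methyl groups hanging off it at C9 and C2. The formal charges sit on neighbours, minus on N7 and plus on N8, and the molecule as a whole is neutral. The two chain ends are C3 and C2, and in the reactant they are unconnected. The one bond that forms is C2-C3, and it closes the chain on itself. Three drawn bond orders change in the same step. C9-C3 drops to a single bond. N7-C9 rises to a double bond. C2-N8 goes from triple to double. N7-N8 is drawn single on both sides, so the drawing alone shows no change there. The product is a neutral five-membered ring. New in it are two carbon-nitrogen double bonds, and C3 is now a ring methylene between C2 and C9, each of which keeps its methyl group.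

Counted from the reactant at its lowest located minimum: electronic energies, gas phase, geometries from B3LYP-D3(BJ)/def2-SVP throughout. Between B3LYP-D3(BJ)/def2-SVP and ωB97M-V/def2-TZVP this step's barrier moves by -3.1 kcal/mol: from 17.7 kcal/mol to 14.6 kcal/mol. Eight of ten of the 52 steps of its class computed alike show a move between -4.3 kcal/mol and -2.9 kcal/mol, with a median of -3.2 kcal/mol: this step lies inside that span. In eight of ten or more of these steps the class's median, added to the barrier at B3LYP-D3(BJ)/def2-SVP, gave the barrier at ωB97M-V/def2-TZVP to within 1.1 kcal/mol: on a next step of the class computed alike allow for that much. For this step too the sum came within the allowance: 14.5 kcal/mol, 0.1 kcal/mol from its barrier at ωB97M-V/def2-TZVP; with nothing added the two barriers lie 3.1 kcal/mol apart; this step is one of the 52 steps counted.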